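Two bonds have to break in `COC(OC)[C@:9]1(C)[CH2:5][C:8](=O)[N:3]1C>>COC(OC)[C:9](C)=[CH2:5].C[N:3]=[C:8]=O`: C5-C8 and C9-N3. Both lie in the four-membered ring of the reactant, which runs through N3, C8, C5 and C9. C9 carries a methyl group and a carbon with two methoxy groups, N3 carries a methyl group, and C8 carries the carbonyl oxygen. In the products, C5-C9 rises to a double bond in the alkene, and N3-C8 rises to a double bond in the isocyanate. The step drawn here, read from left to right, is a [2+2] cycloreversion of a beta-lactam to an alkene and an isocyanate.

What is open here concerns one saddle point and the numbers that can be attached to it. How high does it stand above the reactant? In which kind of energy is that height quoted, and how far does the figure move from one kind to the next? From which starting point is it counted?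

The level is ωB97M-V/def2-TZVP//B3LYP-D3(BJ)/def2-SVP in the gas phase, the energies are given in electronic energy and a barrier is counted from the reactant at its lowest located minimum, unless something else is named. The saddle point of this step carries a 55.9 kcal/mol barrier in electronic energy above the reactant at its lowest located minimum at ωB97M-V/def2-TZVP//B3LYP-D3(BJ)/def2-SVP in the gas phase.

The walk through the kinds of energy starts from this electronic energy. Zero-point energy comes next, and the saddle point then carries a 52.9 kcal/mol barrier in electronic energy with zero-point energy above the reactant at its lowest located minimum at ωB97M-V/def2-TZVP//B3LYP-D3(BJ)/def2-SVP in the gas phase. Enthalpy brings a 53.4 kcal/mol barrier in enthalpy above the reactant at its lowest located minimum at ωB97M-V/def2-TZVP//B3LYP-D3(BJ)/def2-SVP in the gas phase. The harmonic treatment of free energy gives a 51.7 kcal/mol barrier in free energy (harmonic, 1 atm) above the reactant at its lowest located minimum at ωB97M-V/def2-TZVP//B3LYP-D3(BJ)/def2-SVP in the gas phase. Put as a shift, at B3LYP-D3(BJ)/def2-SVP in the gas phase, free energy (harmonic, 1 atm) in place of electronic energy lowers the barrier, counted from the reactant at its lowest located minimum, by 4.2 kcal/mol. With the low modes treated after Grimme, the calculation arrives at a 52.1 kcal/mol barrier in free energy (low modes after Grimme, 1 atm) above the reactant at its lowest located minimum at ωB97M-V/def2-TZVP//B3LYP-D3(BJ)/def2-SVP in the gas phase.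

The standard state of a free energy is the reference concentration assigned to each dissolved species. On the molar standard state, the harmonic free energy comes to a 51.7 kcal/mol barrier in free energy (harmonic, 1 M) above the reactant at its lowest located minimum at ωB97M-V/def2-TZVP//B3LYP-D3(BJ)/def2-SVP in the gas phase. The same standard state with the low modes after Grimme gives a 52.1 kcal/mol barrier in free energy (low modes after Grimme, 1 M) above the reactant at its lowest located minimum at ωB97M-V/def2-TZVP//B3LYP-D3(BJ)/def2-SVP in the gas phase.

The starting point remains. One molecule stands on the left of the drawn step, so the count begins from that molecule and involves no complex of two partners. Its lowest minimum is one zero. The end of the path itself offers a second, and from there the saddle point carries a 55.9 kcal/mol barrier in electronic energy above the minimum at the reactant end of the path at ωB97M-V/def2-TZVP//B3LYP-D3(BJ)/def2-SVP in the gas phase.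

The step shows a reaction energy that comes to 13.2 kcal/mol in electronic energy between the minima at the two ends of the path at B3LYP-D3(BJ)/def2-SVP in the gas phase. The step has a reaction energy that comes to 15.0 kcal/mol in electronic energy between the minima at the two ends of the path at ωB97M-V/def2-TZVP//B3LYP-D3(BJ)/def2-SVP in the gas phase.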